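The nitro member: `C/[N:4]=[CH:2]/[C:1]([N+](=O)[O-])=[CH:6]\[O:8][C:5](C)=O>>C[N:4](/[CH:2]=[C:1](/[N+](=O)[O-])[CH:6]=[O:8])[C:5](C)=O`. The acetyl member: `CC(=O)[C:1](/[CH:2]=[N:4]/C)=[CH:6]/[O:8][C:5](C)=O>>CC(=O)/[C:1](=[CH:2]/[N:4](C)[C:5](C)=O)[CH:6]=[O:8]`. The two reactions shown share their class: either one, taken from left to right as drawn, is a 1,5-shift of an acyl group from oxygen to nitrogen.

One group separates the two reactions: C1 carries a nitro group in the nitro member and an acetyl group in the acetyl member. On the left-hand side of each stands an open chain in which N4, an imine nitrogen with a methyl group, is double-bonded to C2; C2 is joined to C1, C1 is double-bonded to C6, and C6 bears O8, which carries the acyl carbon C5. On the right-hand side stands an isomer of that molecule, with an amide at N4 and an aldehyde group at C6. The new bond is N4-C5, and O8-C5 is lost. Along the chain, N4-C2 drops to a single bond, C2-C1 rises to a double bond, C1-C6 drops to a single bond and C6-O8 rises to a double bond. The changed group is bound to C1 on both sides, and so it stands directly on an atom whose bonds change. It lies two bonds from N4 and two bonds from O8, the atoms that hold C5 on the two sides.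

The level B3LYP-D3(BJ)/def2-SVP and electronic energy are common to the four reaction energies; for both members the reaction energy is taken between the reactant and the product, each at its lowest located minimum, right-hand side less left-hand side; reaction energies are ranked with their signs, the more negative being the lower, and not ranked at 1.0 kcal/mol or less apart; in the solvent model no structure is relaxed again: reactants and products stand as optimised in the gas phase. For the reaction energy in the gas phase the calculation returns -14.1 kcal/mol for the nitro member and -10.9 kcal/mol for the acetyl member: a difference of 3.2 kcal/mol, and the nitro member lies lower. In a conductor-like polarizable continuum model of acetonitrile, -16.8 kcal/mol is computed as the reaction energy of the nitro member, -13.4 kcal/mol as that of the acetyl member: a difference of 3.4 kcal/mol, and the nitro member lies lower. Run the acetyl member's reaction forwards and the nitro member's backwards, on paper: the energy of that exchange is the acetyl member's reaction energy less the nitro member's. The shifts from the gas phase to the conductor-like model of acetonitrile are -2.7 kcal/mol (the nitro member) and -2.5 kcal/mol (the acetyl member); the difference reads +3.2 kcal/mol in the gas phase and +3.4 kcal/mol in the conductor-like model of acetonitrile and so changes by 0.2 kcal/mol. The count for this class covers 169 pairs built from 148 reactions: a pair's difference changes by a median of 1.1 kcal/mol, against 2.0 kcal/mol for a reaction energy alone, both as sizes; in eight pairs out of ten the change is 2.2 kcal/mol or less; a lower member can be named in the gas phase in 108 pairs: in the conductor-like model of acetonitrile the same member is lower in 82, the other in 2, and the call is too close in 24; this pair was itself counted for the class. Looking ahead to the next pair of this class, carry the difference in the gas phase over unchanged; eight times out of ten the difference in the conductor-like model of acetonitrile lies within 2.2 kcal/mol of that; the lower member stays the lower in 82 of 108 pairs that can be ranked; one reaction energy alone shifts by 2.0 kcal/mol in the median, more than the 1.1 kcal/mol of a difference but short of double; the counts compare one setting with the other and give no verdict on the continuum model. For this pair the rule is off by 0.2 kcal/mol, a miss within the 2.2 kcal/mol that covers eight pairs in ten; the ranking is the same both times: the nitro member lies lower in the gas phase and in the conductor-like model of acetonitrile.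

How often such an estimate holds was counted on some computed cases of the class; for further cases it may hold less often.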